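Start with what the drawn structures show. In `C[C:7](N)=[CH2:3]` the carbon C7 carries a methyl group and an amino group and is doubly bonded to the methylene end C3. In `NN[CH:6]([OH:9])[NH2:2]` the carbon C6 carries three heteroatom groups: the hydroxyl group with O9 and H9, the amino group N2, and a hydrazine chain. The products are `C[C:7](N)([CH3:3])[NH2:2]` and `NN[CH:6]=[O:9]`.

Which bonds have to change to get there? C3-H9 forms and C7-N2 forms. H9-O9 breaks and N2-C6 breaks. C6-O9 rises to a double bond, and C7-C3 drops to a single bond. The hydroxyl hydrogen and the amino group both leave one molecule and add across the double bond of the other. At the saddle point the reacting atoms H9, C3, C7, N2, C6 and O9 form a ring of six atoms.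

What has to be settled before any energy means something? The convention: unless something else is named, an energy here is an electronic energy at B3LYP-D3(BJ)/def2-SVP in the gas phase, and a barrier is counted from the separated molecules. The geometries of the saddle point and of the minima on both sides were optimised at that level, and every other level named below is a single point on those structures.

How high is the climb at the level of the geometries? The calculation finds a barrier of 28.1 kcal/mol in electronic energy above the separated molecules at B3LYP-D3(BJ)/def2-SVP in the gas phase. What does the step release or cost there? The answer is a reaction energy of -20.0 kcal/mol in electronic energy between the separate, relaxed molecules of the two sides at B3LYP-D3(BJ)/def2-SVP in the gas phase.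

How much of that number belongs to the chosen level? Take the same functional and basis set without the dispersion term. Computed there is a barrier of 35.6 kcal/mol in electronic energy above the separated molecules at B3LYP/def2-SVP//B3LYP-D3(BJ)/def2-SVP in the gas phase, and going from B3LYP-D3(BJ)/def2-SVP to B3LYP/def2-SVP//B3LYP-D3(BJ)/def2-SVP, in electronic energy in the gas phase, raises the barrier, counted from the separated molecules, by 7.4 kcal/mol. Beside it stands a reaction energy of -19.1 kcal/mol in electronic energy between the separate, relaxed molecules of the two sides at B3LYP/def2-SVP//B3LYP-D3(BJ)/def2-SVP in the gas phase.

What does the remaining level, with another functional and another basis set, make of the same structures? For the two sides it yields a reaction energy of -16.3 kcal/mol in electronic energy between the separate, relaxed molecules of the two sides at M06-2X/def2-TZVP//B3LYP-D3(BJ)/def2-SVP in the gas phase. For the saddle point it yields a barrier of 40.6 kcal/mol in electronic energy above the separated molecules at M06-2X/def2-TZVP//B3LYP-D3(BJ)/def2-SVP in the gas phase. Against the level of the geometries, going from B3LYP-D3(BJ)/def2-SVP to M06-2X/def2-TZVP//B3LYP-D3(BJ)/def2-SVP, in electronic energy in the gas phase, raises the barrier, counted from the separated molecules, by 12.4 kcal/mol.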